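What does "the barrier" of the step `CC(C)(C)[C:6](=[O:2])[CH-:9][N+:3]#[C:1]C#N>>CC(C)(C)[c:6]1[o:2][c:1](C#N)[n:3][cH:9]1` amount to, and how many numbers can stand for it?

The one bond that has to be made is C1-O2, and no bond breaks outright. C6-O2 drops to a single bond, and C9-C6 gains double-bond character. C1-N3 is drawn triple in the reactant and stands in the ring of the product. That product has a five-membered ring holding one oxygen, one nitrogen and three carbons. The cyano group stays on C1 and the tert-butyl group stays on C6. The step drawn here, read from left to right, is a ring closure of a C-acyl nitrile ylide to an oxazole.

How high is the saddle point above the reactant? Does that height depend on the kind of energy, on the level of theory, on the medium?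

What follows is electronic energy at ωB97M-V/def2-TZVP on geometries from B3LYP-D3(BJ)/def2-SVP in the gas phase, with each barrier counted from the reactant at its lowest located minimum, wherever nothing else is named. The calculation assigns the step a barrier of 1.1 kcal/mol above the reactant at its lowest located minimum, in electronic energy at ωB97M-V/def2-TZVP//B3LYP-D3(BJ)/def2-SVP in the gas phase.

Now the kind of energy, one term at a time. With zero-point energy included, the step has a barrier of 1.0 kcal/mol above the reactant at its lowest located minimum, in electronic energy with zero-point energy at ωB97M-V/def2-TZVP//B3LYP-D3(BJ)/def2-SVP in the gas phase.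

The enthalpy of activation is the enthalpy of the transition state minus the enthalpy of the reactant. Enthalpy gives a barrier of 0.4 kcal/mol above the reactant at its lowest located minimum, in enthalpy at ωB97M-V/def2-TZVP//B3LYP-D3(BJ)/def2-SVP in the gas phase.

Free energy with harmonic modes comes to a barrier of 2.1 kcal/mol above the reactant at its lowest located minimum, in free energy (harmonic, 1 atm) at ωB97M-V/def2-TZVP//B3LYP-D3(BJ)/def2-SVP in the gas phase. With the low modes treated after Grimme, the calculation arrives at a barrier of 1.7 kcal/mol above the reactant at its lowest located minimum, in free energy (low modes after Grimme, 1 atm) at ωB97M-V/def2-TZVP//B3LYP-D3(BJ)/def2-SVP in the gas phase.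

The standard state is the remaining choice in this series. With it changed, the treatment after Grimme stands at a barrier of 1.7 kcal/mol above the reactant at its lowest located minimum, in free energy (low modes after Grimme, 1 M) at ωB97M-V/def2-TZVP//B3LYP-D3(BJ)/def2-SVP in the gas phase.

The same geometries now go to other levels. With the saddle point and the minima on both sides kept as optimised at B3LYP-D3(BJ)/def2-SVP, the barrier in electronic energy above the reactant at its lowest located minimum in the gas phase comes to 1.4 kcal/mol at B3LYP-D3(BJ)/def2-SVP, 2.7 kcal/mol at M06-2X/def2-TZVP, 1.4 kcal/mol at PBE0-D3(BJ)/def2-TZVP and 1.1 kcal/mol at ωB97M-V/def2-TZVP. One of these can be set against the geometry's own level. Set against B3LYP-D3(BJ)/def2-SVP, M06-2X/def2-TZVP//B3LYP-D3(BJ)/def2-SVP raises the barrier, counted from the reactant at its lowest located minimum, by 1.3 kcal/mol; both barriers are in electronic energy in the gas phase.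

Last comes the medium, with two solvents. Going from the gas phase to the SMD (solvation model based on density) continuum model of acetonitrile at B3LYP-D3(BJ)/def2-SVP, in electronic energy, raises the barrier, counted from the reactant at its lowest located minimum, by 1.5 kcal/mol. Going from the gas phase to the SMD (solvation model based on density) continuum model of toluene at B3LYP-D3(BJ)/def2-SVP, in electronic energy, moves the barrier, counted from the reactant at its lowest located minimum, by 1.0 kcal/mol: the two values count as about the same.

Where does the step lead? The geometry's own level shows a reaction energy of -41.2 kcal/mol between the minima at the two ends of the path, in electronic energy at B3LYP-D3(BJ)/def2-SVP in the gas phase. The ring closure has a reaction energy of -53.2 kcal/mol between the minima at the two ends of the path, in electronic energy at ωB97M-V/def2-TZVP//B3LYP-D3(BJ)/def2-SVP in the gas phase.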